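In `C[N+:3](C)(C)[N-:6][C:9](=[O:4])[c:7]1ccc(Cl)cc1>>C[N:3](C)C.Clc1cc[c:7]([N:6]=[C:9]=[O:4])cc1` the bond to be made is C7-N6, and the bonds to be broken are C7-C9 and N6-N3.

The step drawn here, read from left to right, is a Curtius-type rearrangement of an N-acyl aminimide, the carbon group passing from the acyl carbon to nitrogen as the tertiary amine leaves.

The reactant `C[N+:3](C)(C)[N-:6][C:9](=[O:4])[c:7]1ccc(Cl)cc1` is an aminimide with two adjacent nitrogens of opposite formal charge. N3 bears three methyl groups and the positive charge; N6 bears the negative charge and has two neighbours, N3 and the acyl carbon C9. C9 carries a double bond to O4 and a single bond to C7, a carbon of a benzene ring. Chlorine stands on that ring at the position para to C7. One product is trimethylamine, `C[N:3](C)C`, in which N3 is neutral, with three bonds to methyl carbons. The other is the aryl isocyanate `[O:4]=[C:9]=[N:6][c:7]1ccc(Cl)cc1`, a neutral molecule. Its nitrogen N6 has C7 as a neighbour in place of N3, and C9-N6 rises to a double bond. C9 in this product has two neighbours, N6 and O4.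

All barriers rest on electronic energies from B3LYP-D3(BJ)/def2-SVP; the zero of every barrier is the reactant at its lowest located minimum; the geometries are those optimised in the gas phase, and a solvent model enters by single-point energies on them. The barrier of this step is 35.7 kcal/mol in the gas phase, 40.1 kcal/mol in a conductor-like polarizable continuum model of acetonitrile; that makes a shift of +4.4 kcal/mol. Taking the 33 counted steps of the class together, the barrier shifts by a median of +5.1 kcal/mol, in eight of ten steps by +4.3 kcal/mol to +6.0 kcal/mol; this step, itself counted, lies within that span. For a further step that belongs to this class, the class's rule gives that step's barrier in the conductor-like model of acetonitrile as the one in the gas phase plus 5.1 kcal/mol, the margin being 0.9 kcal/mol, the span's greatest distance from the median; such a margin leaves the continuum model's own error aside. Taking this step as the case, 35.7 kcal/mol plus 5.1 kcal/mol is 40.8 kcal/mol, and the calculation in the conductor-like model of acetonitrile has 40.1 kcal/mol, and that leaves 0.7 kcal/mol, inside the margin; with nothing added the gap would be 4.4 kcal/mol.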